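Question: by which three ring-opening channels told here can `C[C@H]1COC=N1` rearrange, and how high is the barrier of each?

The reactant is a five-membered ring. With the labels of channel 1 it reads `[N:6]1=[CH:5][O:9][CH2:11][C@@H:8]1[CH3:3]`. C8 carries the methyl carbon C3 and one hydrogen, and it is bonded to N6 and to C11. C11 is a methylene group bonded to O9. C5 sits between O9 and N6 and is drawn with a double bond to N6.

Channel 1 is `[N:6]1=[CH:5][O:9][CH2:11][C@@H:8]1[CH3:3]>>[N:6](/[CH:5]=[O:9])=[CH:8]/[CH2:11][CH3:3]`. C11-O9 breaks, C3-C8 breaks and C3-C11 forms. In the drawn product C8-N6 rises to a double bond, C5-N6 drops to a single bond and O9-C5 rises to a double bond. The reacting atoms form a ring of six atoms at the transition state.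

Channel 3 is `C[C@@H:8]1N=C[O:9][CH2:11]1>>C[CH2:8]/N=C\[O+:9]=[CH-:11]`. C8-C11 breaks, C11-H11 breaks and C8-H11 forms. The product is drawn with a formal negative charge on C11 and a formal positive charge on O9.

Channel 2 is `C[C@@H:8]1[N:6]=[CH:5][O:9][CH2:11]1>>C[C:8](=[N:6][CH:5]=[O:9])[CH3:11]`. C11-O9 breaks, C8-H8 breaks and C11-H8 forms. The three bonds among C8, N6, C5 and O9 change as in channel 1, and the reacting atoms again form a ring of six atoms at the transition state.

The forecaster reasoned that the neighbouring imidate carbon would stabilise the electron pair that O9 keeps when the bond to C11 is given up, and that N6 could take a new double bond at C8. The forecaster thought that channels 1 and 2 differ only in the group that migrates. A hydrogen was expected to bridge compactly, whereas a methyl group would have to reorganise its own bonding while bridging. The forecaster therefore expected a higher barrier for channel 1 than for channel 2. For channel 3 the forecaster argued that a stronger carbon-carbon bond would have to be given up, and that C11 would be left as an unsatisfied divalent carbon, mistakenly taking it to have no stabilising group, when in fact O9 stays bonded to it and stabilises it by lone-pair donation. On the forecaster's reasoning, channel 3 should then demand the most energy.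

A convention for the energies: unless something else is named, an energy here is an electronic energy at ωB97X-D3/def2-TZVP in the gas phase, and a barrier is counted from the reactant as the data set optimised it. The energies at ωB97X-D3/def2-TZVP are those of the data set of Grambow, Pattanaik and Green; the set checked for each saddle point that the motion of the imaginary mode fits the bonds that change and reports no path followed down from any of them; bond orders, charges and any energy named at B3LYP-D3(BJ)/def2-SVP are ours, on the data set's geometries. On the three barriers: the blind forecast that the barriers would rise in the order channel 2, channel 1 and channel 3 holds: in rising order of the barrier in electronic energy at ωB97X-D3/def2-TZVP in the gas phase (above the reactant as the data set optimised it): channel 2, 66.7 kcal/mol; channel 1, 73.2 kcal/mol; channel 3, 90.2 kcal/mol. Between the two channels that open C11-O9, the barrier in electronic energy at ωB97X-D3/def2-TZVP in the gas phase (above the reactant as the data set optimised it) of channel 2 lies 6.5 kcal/mol below that of channel 1. No winner is named among these channels: the data set holds further channels from this reactant that are not told here.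

The product sides come next: in rising order of the reaction energy in electronic energy at ωB97X-D3/def2-TZVP in the gas phase (between the two sides as the data set optimised them): channel 2, -1.9 kcal/mol; channel 1, 4.8 kcal/mol; channel 3, 82.7 kcal/mol.

What sets the saddle points apart? A definition is needed: by bond order is meant the Wiberg bond order in the IAO basis, by charge the IAO charge, at B3LYP-D3(BJ)/def2-SVP on the data set's geometries. On how far the bonds have changed: in rising order of the mean share of their change in bond order that the forming and breaking bonds have made at the transition state: channel 2, 47%, and channel 1, 51%, about the same; channel 3, 62%. Accordingly, the transition state of channel 1 is central, the transition state of channel 2 is central, and the transition state of channel 3 is late. On how evenly the bonds share the change: in rising order of the synchronicity at the transition state: channel 1, 0.73, and channel 2, 0.74, about the same; channel 3, 0.94. Within channel 1, C11-O9 is further along than C3-C11 at the transition state of channel 1, and C3-C8 and C3-C11 are about equally far along at the transition state of channel 1. Within channel 2, at the transition state of channel 2, C11-H8 is less advanced than C11-O9, and C11-O9 is further along than C8-H8 at the transition state of channel 2. The departing oxygen carries a charge of -0.52 e on O9 at the transition state of channel 1 and a charge of -0.48 e on O9 at the transition state of channel 2. The migrating group shows a charge of -0.37 e on C3 at the transition state of channel 1 and a charge of 0.20 e on H8 at the transition state of channel 2.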